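The forecaster could see the drawn structures, the labelled atoms and the list of bonds that change, and it could see no computed energy, length or charge. Partner A is `[CH2:4]=[O:7]`, which bears C4 and O7, and partner B is `C[CH2:9][O:3]OO`, which bears O3 and C9. Partner A holds a carbon-oxygen double bond between C4 and O7. In partner B an ethyl group is bonded through C9 to O3, and O3 leads on to two further oxygens, the last of them bearing hydrogen. In the drawn product C9 is bonded to O7 and C4 is bonded to O3, so the ethyl group has changed oxygens and the chain of three oxygens now hangs on C4. Two bonds form and one breaks: C4-O3 forms, C9-O7 forms and C9-O3 breaks. C4-O7 drops to a single bond. The reacting atoms C4, O7, C9 and O3 form a ring of four atoms at the transition state.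

From these structures the forecaster pictured C9 roughly midway between O3 and O7. The forecaster reasoned that a primary carbon bridging two oxygens would need long partial bonds, so C9-O3 should be stretched. The forecaster argued that adding an oxygen lone pair to a carbonyl carbon would be the easier part of the motion. It reasoned that C4-O3 should therefore be further advanced and shorter than the contacts at C9. The forecaster judged that the transition state should be central because the breaking bond and the forming bonds should each stand near the middle of their change. For the energy, the forecaster thought of the transfer of C9 as a constrained front-side substitution at a tetrahedral carbon. It reasoned that such a transfer would be intrinsically costly because the carbon would be bonded in part to both oxygens within a four-membered ring of poor orbital overlap. The forecaster expected no help from charge: the trioxide chain on O3 should make O3 a weak nucleophile toward C4, and the carbonyl should be only modestly polarized. From these costs the forecaster inferred a figure for the barrier.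

The path has a single stage. The new link between the partners ends at C4-O3 measuring 1.42 Å at the product end of the path, and the optimised saddle point has C4-O3 measuring 1.57 Å at the transition state. The forecast of 1.85 Å for C4-O3 came out 0.28 Å too long. The oxygen that the ethyl group leaves is the next place to look, with C9-O3 measuring 1.43 Å at the reactant end of the path and C9-O3 measuring 2.07 Å at the transition state. The forecast of 2.02 Å for C9-O3 came out 0.05 Å too short, which counts as a hit. At the receiving oxygen the structure has C9-O7 measuring 2.23 Å, set beside C9-O7 measuring 1.43 Å at the product end of the path.

How far each bond has come is a question of bond order, and the bond orders are of Wiberg's kind, in the IAO basis and the charges are IAO charges, at B3LYP-D3(BJ)/def2-SVP. The ring at the saddle point holds C4-O3 with a bond order of 0.68 at the transition state, C9-O7 with a bond order of 0.34 and C9-O3 with a bond order of 0.36. The carbonyl link keeps C4-O7 with a bond order of 1.31. Bond by bond, C4-O3 has made 73% of its change in bond order, C9-O7 has made 36% of its change in bond order and C9-O3 has made 61% of its change in bond order. Among the contacts, at the transition state, C4-O3 is further along than C9-O7, and at the transition state, C9-O7 is less advanced than C9-O3. On average the three forming and breaking bonds stand at 57% of their change in bond order at the transition state, and the blind forecast that the transition state would be central holds: the transition state is central.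

Turning to charge, partner A has taken up 0.19 e of charge at the transition state, and partner B has given up 0.19 e of charge at the transition state. The atom O7 shows -0.37 e on O7 at the reactant end of the path and -0.56 e on O7 at the transition state. The atom C4 shows 0.16 e on C4 at the reactant end of the path and 0.18 e on C4 at the transition state. The frontier orbitals of the separate partners offer two pairings, and the gap from the HOMO of partner A to the LUMO of partner B at B3LYP-D3(BJ)/def2-SVP, 7.6 eV, is larger than the gap from the HOMO of partner B to the LUMO of partner A at B3LYP-D3(BJ)/def2-SVP, 6.4 eV.

The last question is the energy of the step. What follows is electronic energy at ωB97M-V/def2-TZVP on geometries from B3LYP-D3(BJ)/def2-SVP in the gas phase wherever nothing else is named, with each barrier counted from the complex of the two partners. Splitting the saddle point into its two distorted partners gives the cost of each: the 16.2 kcal/mol of electronic energy to distort partner A, the 61.5 kcal/mol of electronic energy to distort partner B and the electronic interaction energy of -21.4 kcal/mol between them add up to the barrier of 56.3 kcal/mol in electronic energy above the separated molecules at B3LYP-D3(BJ)/def2-SVP in the gas phase. For the step from end to end, the calculation gives a reaction energy of -13.4 kcal/mol in electronic energy between the minima at the two ends of the path at ωB97M-V/def2-TZVP//B3LYP-D3(BJ)/def2-SVP in the gas phase. The climb to the saddle point comes out as a 63.6 kcal/mol barrier in electronic energy above the complex of the two partners at ωB97M-V/def2-TZVP//B3LYP-D3(BJ)/def2-SVP in the gas phase. The blind forecast of 45.0 kcal/mol for the barrier in electronic energy above the complex of the two partners at ωB97M-V/def2-TZVP//B3LYP-D3(BJ)/def2-SVP in the gas phase came out 18.6 kcal/mol too low.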